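`[CH4:8].O[C@H]1O[C-:9]1[NH+:2]=[CH2:5]`

Take the bonds to be made and broken, C9-H8, C5-C8 and C8-H8, in this reaction: `[CH4:8].O[C@H]1O[C-:9]1[NH+:2]=[CH2:5]>>OC1O[CH:9]1[NH:2][CH2:5][CH3:8]`. The class of this step gathers steps that start from two molecules, drawn from a public data set and recomputed alike, in each of which, as here, a carbon-carbon bond forms, a carbon-hydrogen bond forms, a carbon-hydrogen bond breaks and a carbon-nitrogen double bond becomes a single bond. For the class it counts which bonds change and which of them share an atom, nothing else in the molecules; no member has more than 9 non-hydrogen atoms.

What are you looking at? One partner is methane, and its carbon C8 carries H8 among its four hydrogens. The other partner is a small neutral molecule with two formal charges on neighbouring atoms: C9 carries the minus charge and N2, bonded to it, carries the plus charge. C9 belongs to a three-membered ring of two carbons and one oxygen, and the ring's other carbon bears a hydroxyl group and a hydrogen. N2 bears one hydrogen and is double-bonded to C5, a methylene end. Where do the atoms of methane go? C8-H8 breaks, and its two atoms end up on different atoms of the other molecule, which are both bonded to N2. C5-C8 forms at the methylene end, C9-H8 forms at the carbon with the minus charge, and C5-N2 drops to a single bond. What is new in the product? You now have an ethyl group on N2, built from C5 and C8, and a hydrogen on C9, and both formal charges are gone.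

Electronic energies in the gas phase, barriers from the separated molecules; both levels on geometries from B3LYP-D3(BJ)/def2-SVP. From M06-2X/def2-TZVP to ωB97M-V/def2-TZVP this step's barrier goes from 25.3 kcal/mol to 24.3 kcal/mol: by -1.0 kcal/mol. Over 54 steps of the class, computed alike, that change has a median of -1.4 kcal/mol; its middle eight tenths run from -2.1 kcal/mol to -0.5 kcal/mol: this step lies inside that span. For a next step computed alike expect the barrier at ωB97M-V/def2-TZVP within 0.9 kcal/mol of its barrier at M06-2X/def2-TZVP plus the class's median: it held in eight of ten or more of these steps. On this step itself the barrier at M06-2X/def2-TZVP lies 1.0 kcal/mol from the one at ωB97M-V/def2-TZVP; the median added brings it to 23.9 kcal/mol, 0.4 kcal/mol away: within the allowance. This step is one of the 54 steps counted.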